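A: Start from the reactant as drawn, `O=C(C(F)(F)F)/[CH:8]=[CH:1]/[CH2:5][O:7][CH:2]=[CH2:9]`. A vinyl group, C9 and C2, hangs on the ether oxygen O7. O7 is bonded to the methylene carbon C5, and C5 sits next to the double bond between C1 and C8. C8 carries the ketone carbonyl, and that carbonyl bears the trifluoromethyl group.

B: So the chain from C9 through C2, O7, C5 and C1 to C8 has a double bond at each end. What is the proposal?

A: The ends join. C9-C8 forms and O7-C5 breaks. C2-O7 rises to a double bond, which gives an aldehyde, and C5-C1 rises to a double bond, which gives a terminal vinyl group. C9-C2 drops to a single bond, and C1-C8 drops to a single bond.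

B: Then C8 ends with four different neighbours, the trifluoroacetyl group among them. The product is `O=C(C(F)(F)F)[C@H:8]([CH2:9][CH:2]=[O:7])[CH:1]=[CH2:5]`?

A: Yes. At the saddle point the reacting atoms form a ring of six atoms, in a boat shape, with the ketone carbonyl s-cis to the reacting C1-C8 double bond.

B: Where do the geometries come from?

A: The saddle point and the minima on both sides were optimised at B3LYP-D3(BJ)/def2-SVP in the gas phase. Every other level is a single point on those structures.

B: Then my questions. How high is the barrier at the geometry's own level? What do the other levels give for this saddle point? And how is an energy to be understood here?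

A: The convention comes before any energy: unless something else is named, an energy here is an electronic energy at B3LYP-D3(BJ)/def2-SVP in the gas phase, and a barrier is counted from the reactant at its lowest located minimum. For the step, the calculation finds a 32.6 kcal/mol barrier in electronic energy above the reactant at its lowest located minimum at B3LYP-D3(BJ)/def2-SVP in the gas phase.

B: Stay with that name and change the basis set, dropping the added term.

A: That single point yields a 34.5 kcal/mol barrier in electronic energy above the reactant at its lowest located minimum at B3LYP/6-31G(d)//B3LYP-D3(BJ)/def2-SVP in the gas phase.

B: And the two single points that share the next name?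

A: One comes out as a 40.7 kcal/mol barrier in electronic energy above the reactant at its lowest located minimum at M06-2X/6-31G(d)//B3LYP-D3(BJ)/def2-SVP in the gas phase. The other has a 41.5 kcal/mol barrier in electronic energy above the reactant at its lowest located minimum at M06-2X/def2-TZVP//B3LYP-D3(BJ)/def2-SVP in the gas phase.

B: The remaining level?

A: There the computed value is a 36.7 kcal/mol barrier in electronic energy above the reactant at its lowest located minimum at PBE0-D3(BJ)/def2-SVP//B3LYP-D3(BJ)/def2-SVP in the gas phase.

B: Now the shifts against the geometry's own level, in the same order.

A: Set against B3LYP-D3(BJ)/def2-SVP, B3LYP/6-31G(d)//B3LYP-D3(BJ)/def2-SVP raises the barrier, counted from the reactant at its lowest located minimum, by 1.9 kcal/mol, both in electronic energy in the gas phase. Set against B3LYP-D3(BJ)/def2-SVP, M06-2X/6-31G(d)//B3LYP-D3(BJ)/def2-SVP raises the barrier, counted from the reactant at its lowest located minimum, by 8.1 kcal/mol, both in electronic energy in the gas phase.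

B: And the last two?

A: Set against B3LYP-D3(BJ)/def2-SVP, M06-2X/def2-TZVP//B3LYP-D3(BJ)/def2-SVP raises the barrier, counted from the reactant at its lowest located minimum, by 8.9 kcal/mol, both in electronic energy in the gas phase. Set against B3LYP-D3(BJ)/def2-SVP, PBE0-D3(BJ)/def2-SVP//B3LYP-D3(BJ)/def2-SVP raises the barrier, counted from the reactant at its lowest located minimum, by 4.1 kcal/mol, both in electronic energy in the gas phase.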